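`C(=O)(c1n2c(c(c1C(OC)=O)C(=O)OC)ccc[n:7]2)c1ccc(cc1)Cl.c1cc(ccc1F)[CH2:4][Br:3]`

The bonds on our board are N7-C4 and C4-Br3, and the reaction as drawn carries their labels: `C(=O)(c1n2c(c(c1C(OC)=O)C(=O)OC)ccc[n:7]2)c1ccc(cc1)Cl.c1cc(ccc1F)[CH2:4][Br:3]>>c1(n2c(c(c1C(=O)OC)C(=O)OC)ccc[n+:7]2[CH2:4]c1ccc(cc1)F)C(c1ccc(cc1)Cl)=O.[Br-:3]`. N7-C4 forms and C4-Br3 breaks. N7 is a ring nitrogen of the substrate, bonded to the second ring nitrogen, and C4 is the methylene carbon of the fluorobenzyl bromide. Two neutral molecules stand on the left; on the right we have a cation with a formal positive charge on N7, and bromide. In kind, the step is an SN2 attack on an alkyl halide by the ring nitrogen of a pyridine-type ring. Between these pictures lies the saddle point, and we ask plainly: how high is it? Which kind of energy do we quote, and from which zero do we count? One saddle point can carry several correct numbers, so let us write them out in turn.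

Let us fix the setting: gas-phase electronic energy, with barriers measured from the separated molecules, unless noted. The source of energies and structures is a neural network potential named OrbMol v2. The calculation returns a barrier of 35.1 kcal/mol above the separate molecules, in electronic energy. One starting conformer underlies the barrier.

Next on the board comes free energy, and with it the treatment of low modes. Grimme's treatment gives each vibration an entropy between that of a harmonic oscillator and that of a free rotor, the softer the vibration the closer to the rotor, and it keeps zero-point energy and enthalpy harmonic. How far does our number move? The barrier counted from the separated molecules grows by 15.0 kcal/mol once free energy (Grimme's treatment of low modes, 1 atm and 298 K) takes the place of electronic energy. We write up a barrier of 50.1 kcal/mol above the separate molecules, in free energy.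

Now the zero. Two partners offer us two candidates: the molecules apart, and the pair that they form with each other. Beside our opening figure we write a barrier of 47.0 kcal/mol above the complex of the two partners, in electronic energy. From the two partners' complex the electronic barrier is 11.9 kcal/mol higher than from the isolated molecules. In free energy, the same zero carries a barrier of 47.5 kcal/mol above the complex of both partners, in free energy. The potential was trained to match ωB97M-V in def2-TZVPD.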